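What happens to the atoms in this step, and how large is its barrier?

Start from the drawing: `Clc1cccc(C2([S@@H+:8][SiH2-:6])CC2)c1>>Clc1cccc(C2([S:8][SiH3:6])CC2)c1`. On the left, S8 bears a formal positive charge and three neighbours: H8, Si6 and a carbon of a three-membered carbon ring. That ring carbon has no hydrogen of its own: its four bonds go to S8, to the two methylene carbons of the ring and to a benzene ring that carries a chlorine atom meta to the point of attachment. Si6 bears a formal negative charge and two hydrogens besides its bond to S8.

The step drawn here, read from left to right, is a shift of a hydrogen from sulfur to silicon in the Lewis adduct of a silylene with a single thiol molecule, the second half of the insertion into the S-H bond, computed in the gas phase.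

Two drawn bonds change. S8-H8 breaks, and Si6-H8 forms in the same step. H8 is the one hydrogen on S8, and its new partner is the silicon atom directly bonded to that sulfur. New in the product is the Si6-H8 bond: Si6 now bears three hydrogens, S8 bears none, and both formal charges are gone.

Counted from the reactant at its lowest located minimum: electronic energies, gas phase, geometries from B3LYP-D3(BJ)/def2-SVP throughout. This step's barrier is 15.1 kcal/mol at B3LYP-D3(BJ)/def2-SVP and 16.6 kcal/mol at B3LYP-D3(BJ)/def2-TZVP: it moves by +1.5 kcal/mol. In its class 141 steps are computed alike, median move +1.1 kcal/mol; eight of ten moves range from +0.3 kcal/mol to +1.5 kcal/mol: this step lies at the upper edge of that span. The class's median added to the barrier at B3LYP-D3(BJ)/def2-SVP estimates the barrier at B3LYP-D3(BJ)/def2-TZVP for a next step computed alike, 0.8 kcal/mol being the allowance: it held in eight of ten or more of these steps. Before anything is added, this step's two barriers stand 1.5 kcal/mol apart; counting the median in, the sum is 16.2 kcal/mol, the distance 0.4 kcal/mol: within the allowance. This step is itself among the 141 steps counted.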